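Look at the two molecules before anything moves. The dipole is `C[C:6]#[N+:9][CH2-:3]`: a chain of three reacting atoms, C3, N9 and C6. C3 is a methylene end that carries the formal negative charge, N9 carries the formal positive charge, and C6 bears a methyl group. The partner is `C[C:7]#[C:4]Br`, an alkyne whose two carbons are dressed differently: C7 bears a methyl group and C4 bears bromine.

Which ways can these two join? The ends of the dipole each bond to one alkyne carbon, and a five-membered ring results. There are two ways of lining the alkyne up. On the bromo-bearing carbon at substituted carbon path, C6-C4 forms and C3-C7 forms, which gives `C[C:6]1=[N:9][CH2:3][C:7](C)=[C:4]1Br`. On the bromo-bearing carbon at unsubstituted carbon path, C6-C7 forms and C3-C4 forms, which gives `C[C:6]1=[N:9][CH2:3][C:4](Br)=[C:7]1C`. The names tell you which end of the dipole the bromine-bearing C4 meets: the methyl-bearing C6 or the plain methylene C3.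

What would you say from the drawings alone? A forecaster who saw only the structures reasoned that C3 should be the nucleophilic end of the dipole and C6 the electrophilic end, which is probably mistaken, since the nucleophilic end of a simple nitrile ylide is usually the nitrile carbon, here C6. It reasoned that bromine should pull electron density from C4 and leave it the poorer of the two alkyne carbons. The forecaster argued that the strongest contact should then be that of C3 with C4. It thought that the size of the neighbouring groups would only reduce this preference. The forecaster expected that the path joining C4 to the methylene end would have the lower barrier.

One convention before the energies: unless something else is named, an energy here is an electronic energy at ωB97M-V/def2-TZVP on geometries from B3LYP-D3(BJ)/def2-SVP in the gas phase, and a barrier is counted from the separated molecules. On the two barriers, the blind forecast that the bromo-bearing carbon at unsubstituted carbon path would have the lower barrier does not hold: the barrier in electronic energy above the separated molecules at ωB97M-V/def2-TZVP//B3LYP-D3(BJ)/def2-SVP in the gas phase on the bromo-bearing carbon at substituted carbon path, 9.1 kcal/mol, and that on the bromo-bearing carbon at unsubstituted carbon path, 8.9 kcal/mol, are about the same.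

How wide is the gap? In the calculation, the barrier in electronic energy above the separated molecules at ωB97M-V/def2-TZVP//B3LYP-D3(BJ)/def2-SVP in the gas phase of the bromo-bearing carbon at unsubstituted carbon path and that of the bromo-bearing carbon at substituted carbon path lie 0.2 kcal/mol apart, which counts as about the same. The geometry's own level can be asked the same question, and there the barrier in electronic energy above the separated molecules at B3LYP-D3(BJ)/def2-SVP in the gas phase on the bromo-bearing carbon at substituted carbon path, 6.1 kcal/mol, and that on the bromo-bearing carbon at unsubstituted carbon path, 6.5 kcal/mol, are about the same. Where do the two rings end up in energy? As computed, the reaction energy in electronic energy between the separate, relaxed molecules of the two sides at ωB97M-V/def2-TZVP//B3LYP-D3(BJ)/def2-SVP in the gas phase on the bromo-bearing carbon at substituted carbon path, -103.4 kcal/mol, and that on the bromo-bearing carbon at unsubstituted carbon path, -102.9 kcal/mol, are about the same.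

Now go to the saddle points themselves, and begin with the distances. For the ring with bromine beside C6, C3-C7 at the transition state of the bromo-bearing carbon at substituted carbon path, 2.72 Å, is longer than C6-C4, 2.41 Å. For the other alignment, C6-C7 at the transition state of the bromo-bearing carbon at unsubstituted carbon path, 2.55 Å, is longer than C3-C4, 2.49 Å.

How far have these bonds come? You need to know what is being counted: the bond orders are of Wiberg's kind, in the IAO basis and the charges are IAO charges, at B3LYP-D3(BJ)/def2-SVP. By that count, at the transition state of the bromo-bearing carbon at substituted carbon path, C6-C4 and C3-C7 are about equally far along, and C3-C4 and C6-C7 are about equally far along at the transition state of the bromo-bearing carbon at unsubstituted carbon path. As for the place of each saddle point along its way, the transition state is early in both paths.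

What about the charges on the ends of the dipole? At the methyl-bearing end, the charge on C6 at the transition state of the bromo-bearing carbon at substituted carbon path, 0.07 e, is more positive than that at the transition state of the bromo-bearing carbon at unsubstituted carbon path, 0.03 e. At the methylene end, the charge on C3 at the transition state of the bromo-bearing carbon at unsubstituted carbon path, -0.24 e, is more positive than that at the transition state of the bromo-bearing carbon at substituted carbon path, -0.28 e.

And which alignment does the calculation name? On the electronic energies, the bromo-bearing carbon at unsubstituted carbon path and the bromo-bearing carbon at substituted carbon path lie too close to name a winner.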